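`C[C:1]1=[C:6](C)[C@H:2](F)[C:9]1=O`

Look at the four-membered ring on the left of this step. C1 carries a methyl group, C6 carries a methyl group, and these two atoms share the double bond of the ring. C2 sits next to C6 and bears a fluorine and one hydrogen. And C9? That is the carbonyl carbon, bonded to its oxygen, to C2 and to C1. Here is the step as drawn: `C[C:1]1=[C:6](C)[C@H:2](F)[C:9]1=O>>C[C:1](/[C:6](C)=[CH:2]\F)=[C:9]=O`.

The step drawn here, read from left to right, is an electrocyclic ring opening of a cyclobutenone to a vinylketene.

What do you see when you compare the two sides? C9-C2 breaks, so the ring opens. Then C9-C1 rises to a double bond, C6-C2 rises to a double bond, and C1-C6 drops to a single bond. The count is quick: one bond breaks and three change their order. The fluorine stays on C2, the methyl groups stay on C1 and C6, and C9 keeps its oxygen.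

The saddle point and the minima on both sides were optimised at B3LYP-D3(BJ)/def2-SVP, and every other level you meet today is a single point on those geometries. That leaves you with three questions. How high is the barrier at each level? What reaction energy does each level give? How far does each barrier stand from the one at the level that supplied the structures?

Let us fix the convention: energies are given in electronic energy at B3LYP-D3(BJ)/def2-SVP in the gas phase, unless something else is named, and a barrier is counted from the reactant at its lowest located minimum. Start where the structures were found, and the calculation finds a barrier of 36.7 kcal/mol in electronic energy above the reactant at its lowest located minimum at B3LYP-D3(BJ)/def2-SVP in the gas phase. Stay on those geometries and take the next level, which gives a barrier of 37.8 kcal/mol in electronic energy above the reactant at its lowest located minimum at B3LYP/6-31G(d)//B3LYP-D3(BJ)/def2-SVP in the gas phase. And the one after that? On the same geometries it yields a barrier of 40.2 kcal/mol in electronic energy above the reactant at its lowest located minimum at M06-2X/6-31G(d)//B3LYP-D3(BJ)/def2-SVP in the gas phase. One level remains, and there you read a barrier of 41.9 kcal/mol in electronic energy above the reactant at its lowest located minimum at ωB97X-D/def2-SVP//B3LYP-D3(BJ)/def2-SVP in the gas phase.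

Now the two sides of the step, taken in the same order. Where the structures were found, you have a reaction energy of 2.5 kcal/mol in electronic energy between the separate, relaxed molecules of the two sides at B3LYP-D3(BJ)/def2-SVP in the gas phase. The next level supplies a reaction energy of 4.7 kcal/mol in electronic energy between the separate, relaxed molecules of the two sides at B3LYP/6-31G(d)//B3LYP-D3(BJ)/def2-SVP in the gas phase. After it comes a reaction energy of 3.9 kcal/mol in electronic energy between the separate, relaxed molecules of the two sides at M06-2X/6-31G(d)//B3LYP-D3(BJ)/def2-SVP in the gas phase. The last level brings a reaction energy of 7.5 kcal/mol in electronic energy between the separate, relaxed molecules of the two sides at ωB97X-D/def2-SVP//B3LYP-D3(BJ)/def2-SVP in the gas phase.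

Back to the barrier, then, and to the third question, with the levels in the same order once more. Going from B3LYP-D3(BJ)/def2-SVP to B3LYP/6-31G(d)//B3LYP-D3(BJ)/def2-SVP, in electronic energy in the gas phase, raises the barrier, counted from the reactant at its lowest located minimum, by 1.1 kcal/mol. Next in the order, going from B3LYP-D3(BJ)/def2-SVP to M06-2X/6-31G(d)//B3LYP-D3(BJ)/def2-SVP, in electronic energy in the gas phase, raises the barrier, counted from the reactant at its lowest located minimum, by 3.5 kcal/mol. And to close, going from B3LYP-D3(BJ)/def2-SVP to ωB97X-D/def2-SVP//B3LYP-D3(BJ)/def2-SVP, in electronic energy in the gas phase, raises the barrier, counted from the reactant at its lowest located minimum, by 5.2 kcal/mol.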